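What does each side of this step contain, and which bonds differ between them?

Begin with the groups on the reacting atoms in the drawing: `CC(C)(c1c(F)c(F)c(F)c(F)c1F)[C:4]#[CH:6].Cl[B:7](Cl)[Cl:5]>>CC(C)(c1c(F)c(F)c(F)c(F)c1F)/[C:4](=[CH:6]/[Cl:5])[B:7](Cl)Cl`. C4, the inner carbon of the alkyne, is joined to a carbon that carries two methyl groups and a benzene ring with five fluorine atoms. C6, the terminal alkyne carbon, carries one hydrogen. B7 carries three chlorine atoms, and the label Cl5 marks the one that reacts. The step drawn here, read from left to right, is a haloboration of an alkyne, boron and the halogen adding to one side over four centres.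

Now take the two sides in turn. The left side has two separate molecules: the terminal alkyne `C#CC(C)(C)c1c(F)c(F)c(F)c(F)c1F` and boron trichloride, `ClB(Cl)Cl`. The right side has one molecule, `CC(C)(/C(=C/Cl)B(Cl)Cl)c1c(F)c(F)c(F)c(F)c1F`, a chloroalkene with a dichloroboryl group on its inner carbon.

Two bonds form and one breaks. C4-B7 forms, joining the inner alkyne carbon to boron. C6-Cl5 forms at the terminal carbon. B7-Cl5 breaks, and Cl5 passes from boron to C6. Between the two carbons, the triple bond of the left side is drawn on the right as the double bond C4-C6.

Look next at the product's reacting atoms. C4 now bears boron as well as the carbon with the two methyl groups, and C6 bears Cl5 beside its hydrogen. B7 is left with two chlorine atoms and C4. The drawn geometry of the double bond places Cl5 and B7 on the same side of C4-C6.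

The two levels differ in how the energy is computed, not in the structures: the geometries are those of B3LYP-D3(BJ)/def2-SVP; each reaction energy is taken between the separate, relaxed molecules of the two sides; the energies are electronic, in the gas phase. This step's reaction energy reads -20.9 kcal/mol at B3LYP-D3(BJ)/def2-SVP and -16.4 kcal/mol at B3LYP-D3(BJ)/def2-TZVP; that is a shift of +4.5 kcal/mol. In this class, with 87 steps counted, the median shift is +3.3 kcal/mol and eight of ten fall between +2.4 kcal/mol and +4.2 kcal/mol; this step is among those counted and lies over that span. On a further step of the class, add 3.3 kcal/mol to its reaction energy at B3LYP-D3(BJ)/def2-SVP to estimate the one at B3LYP-D3(BJ)/def2-TZVP, usually to within 0.9 kcal/mol, as far as that span reaches from the median; that margin is on the change of level alone. Worked on this step, -20.9 kcal/mol plus 3.3 kcal/mol makes -17.6 kcal/mol; at B3LYP-D3(BJ)/def2-TZVP the calculation gives -16.4 kcal/mol, a gap of 1.2 kcal/mol, outside the margin; the rule aside, 4.5 kcal/mol separates the value at B3LYP-D3(BJ)/def2-SVP from the value at B3LYP-D3(BJ)/def2-TZVP.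

How often such an estimate holds was counted on some computed cases of the class; for further cases it may hold less often.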